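`[CH:6]#[N+:1][S-:2].CC[CH:3]=[C:5](C)C>>CC[C@H:3]1[S:2][N:1]=[CH:6][C:5]1(C)C`

`C[C:6]#[N+:1][S-:2].CC[CH:3]=[C:5](C)C>>CC[C@@H:3]1[S:2][N:1]=[C:6](C)[C:5]1(C)C`

Read from left to right, both reactions drawn here are of one class: each is a 1,3-dipolar cycloaddition of a nitrile sulfide to an alkene.

Same in both: the alkene. C3 and C5 share the double bond; C3 carries an ethyl group and a hydrogen, C5 carries two methyl groups. Also the same: the reacting chain of the nitrile sulfide, with C6 triple-bonded to N1 and N1 bonded to S2, formal plus on N1, formal minus on S2. In the hydrogen member and the methyl member alike, two bonds form: C6-C5 and S2-C3. No bond is drawn as breaking. C5-C3 drops to a single bond. C6-N1 is drawn triple in the nitrile sulfide and double in the product.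

The one difference is the group on C6: a hydrogen in the hydrogen member, a methyl group in the methyl member. C6 gains a bond, so the changed group sits directly on a reacting atom, at the carbon end of the nitrile sulfide.

Each product is a neutral five-membered ring with one sulfur, one nitrogen and three carbons. Going round it: S2, N1, C6, C5, C3. The ring keeps the N1-S2 link, C5 keeps both its methyl groups, and C3 keeps its ethyl group and is drawn as a stereocentre.

No structure is optimised anew for either level: the geometries are those of B3LYP-D3(BJ)/def2-SVP; the barriers are given in electronic energy, in the gas phase; the zero of both barriers is the separated molecules; gaps of 1.0 kcal/mol or less are left uncalled.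

The hydrogen member's barrier stands at 6.0 kcal/mol and the methyl member's at 7.9 kcal/mol at B3LYP-D3(BJ)/def2-SVP; between the two lies a gap of 1.9 kcal/mol, the hydrogen member being the lower.

At B3LYP-D3(BJ)/def2-TZVP the calculation gives 8.4 kcal/mol for the hydrogen member and 10.9 kcal/mol for the methyl member; the gap is 2.5 kcal/mol, and the lower barrier is the hydrogen member's.

The hydrogen member's barrier moves by +2.4 kcal/mol from B3LYP-D3(BJ)/def2-SVP to B3LYP-D3(BJ)/def2-TZVP, the methyl member's by +3.0 kcal/mol; the methyl member's barrier less the hydrogen member's makes a gap of +1.9 kcal/mol before the change and of +2.5 kcal/mol after, a move of 0.6 kcal/mol.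

Among 522 counted pairs that 364 reactions of the class form, the same change of level moves a barrier by 2.7 kcal/mol in the median and a pair's gap by 0.4 kcal/mol, sizes without sign; eight of ten gaps move by 0.8 kcal/mol or less; of the 284 pairs whose gap is called at B3LYP-D3(BJ)/def2-SVP, the order at B3LYP-D3(BJ)/def2-TZVP is the same in 254, the reverse in none and too close to call in 30; this pair is one of those counted.

As for a further pair of this class, the gap at B3LYP-D3(BJ)/def2-SVP carries over to B3LYP-D3(BJ)/def2-TZVP as it is, within 0.8 kcal/mol in eight cases of ten; the barriers themselves move at least twice as far: 2.7 kcal/mol in the median against 0.4 kcal/mol; what is counted is what the change of level does to a pair's gap, not the error of either level.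

This pair's gap moves by 0.6 kcal/mol, within the allowance of 0.8 kcal/mol; the hydrogen member has the lower barrier at B3LYP-D3(BJ)/def2-SVP and at B3LYP-D3(BJ)/def2-TZVP alike: the order holds.

How often such an estimate holds was counted on some computed cases of the class; for further cases it may hold less often.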